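`CC(C)/[CH:4]=[S+:5]/[O-:6].C[C:7](c1ncco1)=[CH2:1]>>CC(C)[C@H:4]1[S:5][O:6][C@:7](C)(c2ncco2)[CH2:1]1`

`CC(C)/[CH:4]=[S+:5]/[O-:6].C[C:7](C1CC1)=[CH2:1]>>CC(C)[C@H:4]1[S:5][O:6][C@:7](C)(C2CC2)[CH2:1]1`

Each of the two reactions drawn here, read from left to right, is a 1,3-dipolar cycloaddition of a sulfine (a thiocarbonyl oxide) to an alkene.

One change between the two drawings: the group on C7 is an oxazole ring in the oxazol-2-yl member, joined through the carbon between its nitrogen and oxygen, and a cyclopropane ring in the cyclopropyl member. Everything else is shared. Same sulfine in both: C4 carries an isopropyl group and a hydrogen and is double-bonded to S5, which has the formal positive charge, and S5 holds O6, which has the formal negative charge. The alkene has a methylene end, C1, double-bonded to C7, and C7 also carries a methyl group beside the changed group. Two bonds form: C4-C1 and O6-C7. No bond breaks as drawn. C4-S5 drops to a single bond, and C1-C7 drops to a single bond. Note the position: the changed group sits directly on a reacting atom. C7 takes the new bond to O6, and the group stays on C7 in the product. Each product is a saturated five-membered ring running S5, O6, C7, C1, C4 and back to S5, with the isopropyl group on C4 and the methyl group and the changed group on C7; its sulfur and oxygen carry no formal charge.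

Either member's barrier starts from the separated molecules; the level B3LYP-D3(BJ)/def2-SVP and the gas phase apply to every barrier here; a gap is called only where it is larger than 1.0 kcal/mol; the geometries come from B3LYP-D3(BJ)/def2-SVP for both kinds of energy, the harmonic frequencies from the same level; the free energies are for 298.15 K, each molecule taken as an ideal gas at 1 atm; at the saddle point the two molecules move as one: of two molecules' translation and rotation only one molecule's is left, and the free energy counts that loss where the electronic energy does not. Each member's transition state is the endo one; the exo paths are not compared here. Endo and exo go by the alkene's methyl group here, and not by the group that is varied.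

In electronic energy, the oxazol-2-yl member has a barrier of 3.6 kcal/mol and the cyclopropyl member one of 6.0 kcal/mol; between the two lies a gap of 2.4 kcal/mol, the oxazol-2-yl member being the lower.

In free energy one finds a barrier of 18.1 kcal/mol for the oxazol-2-yl member and of 20.3 kcal/mol for the cyclopropyl member; between the two lies a gap of 2.2 kcal/mol, the oxazol-2-yl member being the lower.

With the change of the kind of energy the oxazol-2-yl member's barrier moves by +14.5 kcal/mol and the cyclopropyl member's by +14.3 kcal/mol: the gap (the cyclopropyl member's barrier less the oxazol-2-yl member's) goes from +2.4 kcal/mol to +2.2 kcal/mol and so moves by 0.2 kcal/mol.

With 436 pairs of 356 reactions of this class counted, the same change of the kind of energy moves a barrier by 14.8 kcal/mol in the median and a pair's gap by 0.4 kcal/mol, sizes without sign; eight of ten gaps move by 0.8 kcal/mol or less; of the 297 pairs whose gap is called in electronic energy, the order in free energy is the same in 245, the reverse in none and too close to call in 52; this pair is one of those counted.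

As for a further pair of this class, the gap in electronic energy stands for the gap in free energy, give or take 0.8 kcal/mol in eight cases of ten; a single barrier is another matter: its median move, 14.8 kcal/mol, is at least twice the gap's, 0.4 kcal/mol; these numbers are on the change of the kind of energy alone, not on how true the harmonic treatment is.

With 0.2 kcal/mol, the move of this pair's gap lies within the allowance of 0.8 kcal/mol; the pair's order holds: the oxazol-2-yl member has the lower barrier in electronic energy and in free energy.

How often such an estimate holds was counted on some computed cases of the class; for further cases it may hold less often.

A basis as small as def2-SVP describes oxidised sulfur poorly. With the geometries unchanged, a better level, ωB97M-V/def2-TZVP, gives electronic barriers of 15.5 kcal/mol for the oxazol-2-yl member and 16.5 kcal/mol for the cyclopropyl member. By those values the two barriers are too close to rank. In free energy, by the same corrections as above, they become 30.0 kcal/mol for the oxazol-2-yl member and 30.8 kcal/mol for the cyclopropyl member, so there the two barriers are too close to rank.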